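In the step `C1[C@@H](NC(=O)c2c(cc(c(c2)Cl)N)OC)CC[N:3]2CCCC[C@@H]21.c1c([CH2:8][Br:7])ccc(c1)F>>COc1cc(N)c(Cl)cc1C(=O)N[C@H]1CC[N@+:3]2([CH2:8]c3ccc(F)cc3)CCCC[C@@H]2C1.[Br-:7]`, how long are the forming and the breaking bond at the transition state, and how high does that transition state stand?

The step is an SN2 attack on an alkyl halide by a tertiary amine.

The drawn structures name the atoms. N3 is the ring-fusion nitrogen of the substrate: it carries three carbons and no hydrogen. C8 is the methylene of the fluorobenzyl bromide, with two hydrogens, Br7 and the fluorinated ring on it. The substrate holds two further nitrogens, an amide nitrogen and the amino group on the chlorinated ring, and neither of them changes a bond in this step. N3-C8 forms and C8-Br7 breaks, in the same step. In the product N3 carries four carbons and a positive formal charge, and Br7 stands apart as bromide.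

Three things are open. What are the two lengths? What are the two bond orders? Which molecule gives electrons to the other?

For the lengths, take the reacting bonds in turn. The fluorobenzyl bromide has C8-Br7 at 1.97 Å at the path's reactant end. The saddle point shows lengths of 2.10 Å for N3-C8 and 2.51 Å for C8-Br7 at the transition state. The product has N3-C8 of length 1.53 Å at the product end of the path.

For the remaining two answers, charges and Wiberg bond orders stem from GFN2-xTB. The same saddle-point structure carries N3-C8 with a bond order of 0.29 in the transition state and C8-Br7 with a bond order of 0.50.

Which molecule is the giver? The substrate has given up charge at the transition state, and the fluorobenzyl bromide has taken up charge at the saddle point.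

Now the height of the step. For this energy, the scale is gas-phase free energy (1 atm, 298 K, low modes treated after Grimme), from the isolated molecules, except where stated.

OrbMol v2 (a neural network potential) provided both energies and geometries.

This step has a barrier that comes to 26.8 kcal/mol. The barrier comes from a single starting conformer. The potential mimics ωB97M-V in def2-TZVPD.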